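Every bond survives this step, and the start and the end are drawn alike: `CC(c1ccccc1)(CS(=O)(=O)[N:3]1[CH2:7][CH2:2][CH:4]([CH2:1][CH2:5]1)[CH2:6]n1c(nc2cnccc21)C)C`. N3 keeps its sulfonyl group, which runs through a methylene and a carbon bearing a pair of methyl groups to a phenyl ring, and C4 keeps C6, a methylene tied to a nitrogen of an imidazole ring fused to a pyridine ring. What moves is the ring C1-C5-N3-C7-C2-C4, with N3 and C4 at opposite corners. The step is a piperidine ring passing out of its chair. In the chair, C6 on C4 is equatorial. The energies and geometries come from the neural network potential OrbMol v2.

The forecaster saw only the drawing and the motion, and started from the familiar cost of taking a saturated ring of this size out of its chair, with the ring carbons treated as ordinary methylenes. N3 looked like the main change: under the electron-withdrawing sulfonyl group it was judged weakly pyramidal and quick to invert, which took some torsional strain out of the saddle point, and its bonds to carbon seemed softer to twist, so the forecaster shaded both energies down a little. In the boat-like form the sulfonyl group was also thought free to ease its contacts with the neighbouring methylene hydrogens. The group on C4 was expected to stay pseudo-equatorial there and to add only a small penalty at the saddle point, where its gauche contacts tightened. The long tails were treated as spectators, though a boat-like ring might bring the phenyl and the fused rings a little nearer and gain a small attraction at the end, with hardly any effect on the barrier. The forecaster therefore committed to a barrier a little under the cyclohexane value and an end point well above the chair.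

Now we put the calculation on the board. A chair lies at the start and a boat-like form at the end. The potential mimics ωB97M-V/def2-TZVPD. We read the energies next. The zero is the starting minimum, in gas-phase electronic energy. The step costs an 8.2 kcal/mol barrier. The barrier is that of one starting conformer. For the barrier the forecast was 9.5 kcal/mol, 1.3 kcal/mol too high. The second minimum sits 4.2 kcal/mol above the first. On the end minus the start the forecaster said 4.5 kcal/mol, which is 0.3 kcal/mol too high. We also write down a return barrier of 4.0 kcal/mol. Then we turn to the ring atoms themselves. At the saddle point the ring's puckering amplitude comes to 0.58 Å; it is 0.56 Å in the chair and 0.75 Å in the boat-like form. At the saddle point the sum of the three bond angles at N3 comes to 360°; it is about 350° in the chair and about 355° in the boat-like form. We end the board here. The step stops before the opposite chair, which was not computed.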